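Question: for the reaction `COC(=O)O[C:5]1=[CH:7][CH2:9]N(C(C)=O)[CH2:4]1>>COC(=O)O[c:5]1[cH:7][cH:9]n(C(C)=O)[cH:4]1.[H][H]`, how far does the barrier differ from level to level?

Both departing hydrogens stand on ring carbons next to the ring nitrogen: H9 on C9 and H4 on C4. That nitrogen carries the acetyl group. C4 is joined to C5, and C5 carries the methoxycarbonyloxy group through its oxygen. C5 also holds the drawn ring double bond to C7, and C7 is joined to C9. The reactant `COC(=O)OC1=CCN(C(C)=O)C1` has a ring of five members, four carbons and one nitrogen.

The step drawn here, read from left to right, is a loss of dihydrogen from a five-membered ring (a 1,4-elimination across the ring). As drawn, H9-H4 forms, while H9-C9 and C4-H4 break. In the drawn product `COC(=O)O[c:5]1[cH:7][cH:9]n(C(C)=O)[cH:4]1`, C9-C7 and C5-C4 each rise to a double bond and C7-C5 drops to a single bond, with `[H][H]` as the second product.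

The saddle point and the minima on both sides were optimised at B3LYP-D3(BJ)/def2-SVP, and every other level is a single point on those geometries. Two questions are open. What does going to each other level do to the barrier? And how high is the barrier at each level? Here the level is B3LYP-D3(BJ)/def2-SVP in the gas phase, energies are told in electronic energy and a barrier is measured from the reactant at its lowest located minimum, save where something else is named.

The first of the other levels keeps the density functional of the geometry's own level and changes the basis set. For this step, with B3LYP-D3(BJ)/def2-SVP as the reference, B3LYP-D3(BJ)/def2-TZVP//B3LYP-D3(BJ)/def2-SVP moves the barrier, counted from the reactant at its lowest located minimum, by no more than 0.9 kcal/mol, in electronic energy in the gas phase: the two values count as about the same. The remaining four levels each bring another density functional, all with that same new basis set. Taking them in turn, with B3LYP-D3(BJ)/def2-SVP as the reference, PBE0-D3(BJ)/def2-TZVP//B3LYP-D3(BJ)/def2-SVP moves the barrier, counted from the reactant at its lowest located minimum, by no more than 0.1 kcal/mol, in electronic energy in the gas phase: the two values count as about the same. Next, with B3LYP-D3(BJ)/def2-SVP as the reference, M06-2X/def2-TZVP//B3LYP-D3(BJ)/def2-SVP gives a barrier, counted from the reactant at its lowest located minimum, that is 4.3 kcal/mol higher, in electronic energy in the gas phase. Then, with B3LYP-D3(BJ)/def2-SVP as the reference, ωB97M-V/def2-TZVP//B3LYP-D3(BJ)/def2-SVP gives a barrier, counted from the reactant at its lowest located minimum, that is 2.9 kcal/mol higher, in electronic energy in the gas phase. Finally, with B3LYP-D3(BJ)/def2-SVP as the reference, ωB97X-D/def2-TZVP//B3LYP-D3(BJ)/def2-SVP gives a barrier, counted from the reactant at its lowest located minimum, that is 4.6 kcal/mol higher, in electronic energy in the gas phase.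

Now the barriers themselves, in the same order, beginning at the geometry's own level. The calculation places the saddle point at a 59.5 kcal/mol barrier above the reactant at its lowest located minimum, in electronic energy at B3LYP-D3(BJ)/def2-SVP in the gas phase. The first single point gives a 60.4 kcal/mol barrier above the reactant at its lowest located minimum, in electronic energy at B3LYP-D3(BJ)/def2-TZVP//B3LYP-D3(BJ)/def2-SVP in the gas phase. Next comes a 59.4 kcal/mol barrier above the reactant at its lowest located minimum, in electronic energy at PBE0-D3(BJ)/def2-TZVP//B3LYP-D3(BJ)/def2-SVP in the gas phase. After it stands a 63.8 kcal/mol barrier above the reactant at its lowest located minimum, in electronic energy at M06-2X/def2-TZVP//B3LYP-D3(BJ)/def2-SVP in the gas phase. The step then has a 62.4 kcal/mol barrier above the reactant at its lowest located minimum, in electronic energy at ωB97M-V/def2-TZVP//B3LYP-D3(BJ)/def2-SVP in the gas phase. The last of the six levels yields a 64.1 kcal/mol barrier above the reactant at its lowest located minimum, in electronic energy at ωB97X-D/def2-TZVP//B3LYP-D3(BJ)/def2-SVP in the gas phase.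

One question remains: what separates the two sides of the step at each level, again in the same order? The geometry's own level puts between them an 18.6 kcal/mol reaction energy between the separate, relaxed molecules of the two sides, in electronic energy at B3LYP-D3(BJ)/def2-SVP in the gas phase. The first single point gives a 17.5 kcal/mol reaction energy between the separate, relaxed molecules of the two sides, in electronic energy at B3LYP-D3(BJ)/def2-TZVP//B3LYP-D3(BJ)/def2-SVP in the gas phase. Next comes a 21.3 kcal/mol reaction energy between the separate, relaxed molecules of the two sides, in electronic energy at PBE0-D3(BJ)/def2-TZVP//B3LYP-D3(BJ)/def2-SVP in the gas phase. After it stands an 18.7 kcal/mol reaction energy between the separate, relaxed molecules of the two sides, in electronic energy at M06-2X/def2-TZVP//B3LYP-D3(BJ)/def2-SVP in the gas phase. The step then has a 20.4 kcal/mol reaction energy between the separate, relaxed molecules of the two sides, in electronic energy at ωB97M-V/def2-TZVP//B3LYP-D3(BJ)/def2-SVP in the gas phase. The last of the six levels yields a 21.3 kcal/mol reaction energy between the separate, relaxed molecules of the two sides, in electronic energy at ωB97X-D/def2-TZVP//B3LYP-D3(BJ)/def2-SVP in the gas phase.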